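In the diene `CO[C:3]1=[CH:6][CH:4]=[CH:5]C1` a methoxy group sits on C3, one end of the four-carbon unit C3, C6, C4, C5, which is closed into a five-membered ring by a methylene group. In the partner `[CH2:9]=[C:1](Br)C=O` C1 bears both a bromine atom and the aldehyde group, and C9 is a bare methylene end. C3-C1 forms and C5-C9 forms, giving `CO[C@]12C=C[C@H](C1)C[C@@]2(Br)C=O`. The reacting atoms make a ring of six at the transition state, which is endo.

How high would the barrier be, judged from the structures alone? The forecaster reasoned that the methoxy group pushes electron density toward C5, and that the aldehyde and the bromine make C9 ready to take it up. It reasoned that a diene already tied into a ring needs no reshaping before it reacts, so the climb was expected to be small. For the reaction energy the forecaster argued that two sigma bonds replace two pi bonds, but that the bridged product should give back some of that gain.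

An energy needs a convention: energies are given in electronic energy at ωB97M-V/def2-TZVP//B3LYP-D3(BJ)/def2-SVP in the gas phase, unless something else is named, and a barrier is counted from the separated molecules. The saddle point then stands for a 6.8 kcal/mol barrier in electronic energy above the separated molecules at ωB97M-V/def2-TZVP//B3LYP-D3(BJ)/def2-SVP in the gas phase. On this climb, the blind forecast of 12.0 kcal/mol for the barrier in electronic energy above the separated molecules at ωB97M-V/def2-TZVP//B3LYP-D3(BJ)/def2-SVP in the gas phase lies 5.2 kcal/mol over the calculated value. The blind forecast of -32.0 kcal/mol for the reaction energy in electronic energy between the separate, relaxed molecules of the two sides at ωB97M-V/def2-TZVP//B3LYP-D3(BJ)/def2-SVP in the gas phase lies 4.1 kcal/mol under the calculated value.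

What does the kind of energy change? With vibrations at their lowest level, going from electronic energy to electronic energy with zero-point energy at B3LYP-D3(BJ)/def2-SVP in the gas phase raises the barrier, counted from the separated molecules, by 1.8 kcal/mol. The enthalpy of activation is the heat content of the transition state minus that of the starting point, thermal energy included. For it, going from electronic energy to enthalpy at B3LYP-D3(BJ)/def2-SVP in the gas phase raises the barrier, counted from the separated molecules, by 1.3 kcal/mol. With low modes damped and the standard state set to a concentration, the same saddle point means a 20.7 kcal/mol barrier in free energy (low modes after Grimme, 1 M) above the separated molecules at ωB97M-V/def2-TZVP//B3LYP-D3(BJ)/def2-SVP in the gas phase.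

From where is the count taken? The two molecules form a complex on the way in, and from there the calculation finds a 12.7 kcal/mol barrier in electronic energy above the complex of the two partners at ωB97M-V/def2-TZVP//B3LYP-D3(BJ)/def2-SVP in the gas phase.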